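Problem. Take the one-step rearrangement `C1[C@H]2[N:1]([CH2:4]1)[C@H:8]2[CH:3]=[O:6]>>C1[C@H]([C@@H:8]2[O:6][CH2:3]2)[N:1]=[CH:4]1`. How high is the barrier above the reactant, and what is the reaction energy? The convention for the answer comes next.

The energies at ωB97X-D3/def2-TZVP are enthalpies in the gas phase, each side as the set optimised it: the energies and the saddle point come from the data set of Grambow, Pattanaik and Green, which checked that the motion of the imaginary mode fits the bonds that change and reports no path followed down from the saddle point. Ours, at B3LYP-D3(BJ)/def2-SVP on the set's geometries, are the bond orders (Wiberg, IAO basis), the IAO charges and any energy named at that level.

Solution. What has to be known before anything else is which bonds change. Read off the drawn structures: C4-H4 breaks and C3-H4 forms, so H4 changes its carbon. C8-N1 breaks, which opens the three-membered ring that holds the nitrogen, and O6-C8 forms, which closes a new three-membered ring with oxygen in it. C4-N1 rises to a double bond and O6-C3 drops to a single bond. The six reacting atoms N1, C4, H4, C3, O6 and C8 form one ring at the saddle point.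

What would one guess from the structures alone? The forecaster reasoned that H4 leaves C4 as a hydride, pushed by the nitrogen lone pair and pulled by the aldehyde carbon. It expected H4 to sit roughly between its two carbons at the saddle point. The forecaster thought that both breaking bonds must give before O6 can reach C8, so the new bond to oxygen should be only partly made and long. The forecaster judged that opening one small ring would be offset by the small rings of the product, and that an uncatalysed change of many bonds should cost a good deal.

Where does H4 stand? The calculation gives a C4-H4 distance of 1.82 Å at the transition state and a C3-H4 distance of 1.19 Å. On the breaking bond to hydrogen: the forecast of 1.35 Å for C4-H4 is 0.47 Å shorter than the calculated value. How much of each bond is left there? C4-H4 has made 82% of its change in bond order, and C3-H4 has made 77% of its change in bond order.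

Next the ring closure. The calculation gives an O6-C8 distance of 2.14 Å and an O6-C8 bond order of 0.29. On this length: the forecast of 2.00 Å for O6-C8 is 0.14 Å shorter than the calculated value and counts as a hit. For the ring that opens, the calculation gives a C8-N1 distance of 1.76 Å, and C8-N1 has made 45% of its change in bond order.

How high, then? The calculation gives a 73.1 kcal/mol barrier above the reactant. On the height: the blind forecast of 42.0 kcal/mol for the barrier lies 31.1 kcal/mol under the calculated value. For the balance of the two sides the calculation gives a reaction energy that comes to 5.4 kcal/mol. For the way back it gives a reverse barrier of 67.7 kcal/mol above the product.

The answer: a barrier of 73.1 kcal/mol above the reactant at ωB97X-D3/def2-TZVP; a reaction energy of 5.4 kcal/mol at ωB97X-D3/def2-TZVP.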